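`C[C:9]1(C)[CH:7]=[C:4](C2OCCO2)[CH:1]=[CH:5][S:3]1`

S3-C9 has to break in `C[C:9]1(C)[CH:7]=[C:4](C2OCCO2)[CH:1]=[CH:5][S:3]1>>C[C:9](C)=[CH:7]/[C:4](C1OCCO1)=[CH:1]\[CH:5]=[S:3]`, and every other change of bonding lies between atoms already joined. As drawn, from left to right, this step is a six-electron ring opening of a 2H-thiopyran, in which the bond from sulfur to the saturated ring carbon breaks, to an open-chain thiocarbonyl compound with a cis middle double bond. The reactant is a six-membered ring of one sulfur and five carbons. Within it, S3 is singly bonded to C9 and to C5, and the two double bonds are C7-C4 and C1-C5. C9 carries two methyl groups, while C7, C1 and C5 carry one hydrogen each. C4 carries a dioxolane substituent. That substituent is a ring of five members, two oxygens and three carbons, attached through the carbon between the two oxygens. The product is an open chain that runs C9, C7, C4, C1, C5, S3. S3 stands at the end of this chain with C5 as its one neighbour, and C9 has three neighbours, its two methyl groups and C7. C9-C7 rises to a double bond. C4-C1 rises to a double bond. S3-C5 rises to a double bond. C7-C4 drops to a single bond. C1-C5 drops to a single bond. Each reaction energy is taken between the reactant and the product, each at its lowest located minimum; all energies are electronic energies in the gas phase; both levels are run on one set of geometries, from B3LYP-D3(BJ)/def2-SVP. From M06-2X/def2-TZVP to ωB97M-V/def2-TZVP this step's reaction energy goes from 17.6 kcal/mol to 19.1 kcal/mol; that is a shift of +1.5 kcal/mol. Among the 290 steps counted for this class, the same change of level shifts the reaction energy by +1.4 kcal/mol in the median, by +0.8 kcal/mol to +1.7 kcal/mol in eight of ten; among those counted, this step lies inside that span. With a further step of this class in hand, the class's rule gives its reaction energy at ωB97M-V/def2-TZVP as the one at M06-2X/def2-TZVP plus 1.4 kcal/mol, usually to within 0.6 kcal/mol, that span's farthest reach from its median; that margin is on the change of level alone. Worked on this step, 17.6 kcal/mol plus 1.4 kcal/mol makes 19.0 kcal/mol; the calculation at ωB97M-V/def2-TZVP has 19.1 kcal/mol; the difference, 0.1 kcal/mol, is inside the margin.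

How often such an estimate holds was counted on some computed cases of the class; for further cases it may hold less often.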